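`Brc1ccc([C:8]([CH:1]=[C:5]=[O:10])=[O:3])cc1.[CH2:7]=[O:6]>>Brc1ccc([C:8]2=[CH:1][C:5](=[O:10])[O:6][CH2:7][O:3]2)cc1`

`Cl[C:8]([CH:1]=[C:5]=[O:10])=[O:3].[CH2:7]=[O:6]>>Cl[C:8]1=[CH:1][C:5](=[O:10])[O:6][CH2:7][O:3]1`

The pair shown is made of two reactions of a single class: each time, from left to right as drawn, a [4+2] cycloaddition of an alpha-oxoketene with a carbonyl compound to a 1,3-dioxin-4-one.

The single change between the two reactions is the group on C8: a 4-bromophenyl group in the 4-bromophenyl member, a chlorine atom in the chloro member. The left-hand side of each reaction holds two molecules. One is the alpha-oxoketene, in which C8 carries O3 as a carbonyl oxygen and is joined to C1, while C1 is doubly bonded to C5, which ends in O10. The other is formaldehyde, with C7 doubly bonded to O6. The right-hand side of each reaction holds one molecule, a six-membered ring. The ring runs through O3, C8, C1, C5, O6 and C7. In both members O3-C7 is a new bond, C5-O6 is a new bond, and no bond breaks. O3-C8 drops to a single bond, C1-C5 drops to a single bond, C7-O6 drops to a single bond, and C8-C1 rises to a double bond. On the left-hand side the changed group sits on C8, the carbonyl carbon bearing O3; on the right-hand side it sits on C8, the ring carbon doubly bonded to C1 and next to O3. The chlorine atom is bonded to C8 itself; in the 4-bromophenyl group a ring carbon is bonded to C8, and the bromine stands further off, para to that carbon.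

Both reaction energies are defined alike: the difference between the separate, relaxed molecules of the two sides, with the left-hand side subtracted; two reaction energies within 1.0 kcal/mol of each other are too close to call; otherwise the more negative one is named as the lower; the reaction energies compared are electronic ones, for the gas phase; reactants and products keep the structures optimised at B3LYP-D3(BJ)/def2-SVP, at whichever level their energy is computed.

At M06-2X/def2-TZVP, -37.8 kcal/mol is computed as the reaction energy of the 4-bromophenyl member, -28.0 kcal/mol as that of the chloro member: the 4-bromophenyl member is lower in reaction energy by 9.8 kcal/mol.

The 4-bromophenyl member's reaction energy at ωB97M-V/def2-TZVP amounts to -34.9 kcal/mol, the chloro member's to -25.1 kcal/mol; the two differ by 9.8 kcal/mol, with the 4-bromophenyl member the lower.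

The difference, the chloro member's reaction energy less the 4-bromophenyl member's, is itself a reaction energy: that of a formal exchange, the chloro member's reaction run forwards and the 4-bromophenyl member's run backwards.

The step from M06-2X/def2-TZVP to ωB97M-V/def2-TZVP changes the reaction energy of the 4-bromophenyl member by +2.9 kcal/mol and that of the chloro member by +2.9 kcal/mol; the difference is +9.8 kcal/mol both times: unchanged to the tenth.

For this class the count runs over 828 pairs, which draw on 470 reactions: a pair's difference changes by a median of 0.3 kcal/mol, against 1.9 kcal/mol for a reaction energy alone, both as sizes; in eight pairs out of ten the change is 0.5 kcal/mol or less; for the 571 pairs that can be ranked at M06-2X/def2-TZVP, the ranking at ωB97M-V/def2-TZVP is the same in 531, reversed in none and too close to call in 40; this pair was itself counted for the class.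

Given a further pair from this class, take the difference as it stands at M06-2X/def2-TZVP and use that value at ωB97M-V/def2-TZVP: eight pairs out of ten stay within 0.5 kcal/mol; the lower member stays the lower in 531 of 571 pairs that can be ranked; a difference changes by 0.3 kcal/mol in the median, a reaction energy on its own shifts by 1.9 kcal/mol: at least twice as much; the counts compare one setting with the other and give no verdict on either level.

In this pair the difference is the same to the tenth at both settings, within the rule's 0.5 kcal/mol; the 4-bromophenyl member stays the lower member, at M06-2X/def2-TZVP and at ωB97M-V/def2-TZVP.

How often such an estimate holds was counted on some computed cases of the class; for further cases it may hold less often.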